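The bonds to be made and broken stand in the labelled reaction `O=[N+]([O-])c1ccc(-c2cc[c:4](-[c:8]3[n:6][o:2][c:3](=O)[o:5]3)cc2)cc1>>O=[C:3]=[O:2].O=[N+]([O-])c1ccc(-c2cc[c:4]([N:6]=[C:8]=[O:5])cc2)cc1`: C4-N6 forms, and C4-C8, N6-O2 and C3-O5 break. As drawn, from left to right, this step is a loss of carbon dioxide from a dioxazolone to an isocyanate (the Lossen type). The reactant `O=[c:3]1[o:2][n:6][c:8](-[c:4]2ccc(-c3ccc([N+](=O)[O-])cc3)cc2)[o:5]1` is built on a five-membered ring of C8, N6, O2, C3 and O5. Within this ring, C8 is doubly bonded to N6 and singly bonded to O5, and N6 is singly bonded to O2. C3 lies between O2 and O5 and carries an exocyclic carbonyl oxygen, which has no label. C8 is also joined to C4, a carbon outside the ring. C4 belongs to a benzene ring, and the position para to C4 bears a second benzene ring, which has a nitro group at its own para position. Neither benzene ring nor the nitro group has a bond that changes in this step. The aryl group moves from C8 to the neighbouring ring atom N6, as C4-C8 breaks and C4-N6 forms. The five-membered ring opens at N6-O2 and at C3-O5, and C3 departs with O2 and the carbonyl oxygen as carbon dioxide, `O=[C:3]=[O:2]`, in which O2-C3 rises to a double bond. The other product is the isocyanate `[O:5]=[C:8]=[N:6][c:4]1ccc(-c2ccc([N+](=O)[O-])cc2)cc1`: N6 now bears the aryl group through C4 and keeps its double bond to C8, and C8-O5 rises to a double bond. The geometries come from B3LYP-D3(BJ)/def2-SVP; the barriers, electronic energies in the gas phase, count from the reactant at its lowest located minimum. At B3LYP-D3(BJ)/def2-SVP this step's barrier is 42.3 kcal/mol, at ωB97M-V/def2-TZVP 45.0 kcal/mol: a move by +2.7 kcal/mol. Among the 132 steps of its class computed alike the median move is +3.4 kcal/mol; between +2.7 kcal/mol and +4.7 kcal/mol lie eight of ten: this step lies at the lower edge of that span. A next step of this class computed alike: its barrier at B3LYP-D3(BJ)/def2-SVP plus the class's median, give or take 1.3 kcal/mol, is what to expect at ωB97M-V/def2-TZVP: it held in eight of ten or more of these steps. For this step too the sum came within the allowance: 45.7 kcal/mol, 0.7 kcal/mol from its barrier at ωB97M-V/def2-TZVP.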